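I put the drawings down. `C[C:4](C[N:5](C)[C:14](=O)O)=[CH2:2]>>C[C@:4]1([CH2:2][C:14](=O)O)C[N:5]1C` is the first reaction, and `C#C[CH:3](C[C:8](O)=[O:6])[OH:7]>>C#C[C:3](C[CH:8](O)[OH:6])=[O:7]` is the second reaction. Between the carbamic acid that closes a three-membered ring and the hydroxy acid that passes two hydrogens from one end of itself to the other, which has the higher barrier in electronic energy, and how close do the two stand in free energy?

I take the first reaction now. On the left stands one molecule with a nitrogen at its centre. N5 carries three groups: a methyl, a methylene linked to C4, and the carboxyl carbon C14. C14 bears a carbonyl oxygen and a hydroxyl, so this end is a carbamic acid. C4 is an alkene carbon. It bears a methyl group and the methylene to nitrogen, and it is double-bonded to C2, the terminal methylene.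

On the right stands one molecule again. N5 now sits in a three-membered ring. The ring holds N5, C4 and the methylene carbon that joined them on the left. N5 keeps its methyl. C4 keeps its methyl too, and it is drawn as a stereocentre. C2 is now a methylene, and it carries C14. The carboxyl group has left nitrogen and stands on carbon.

Now the bonds. C14-C2 forms. N5-C4 forms. N5-C14 breaks. C4-C2 drops to a single bond. Two bonds form, one breaks, and one changes order. At the end there is a nitrogen ring and a carboxylic acid, and the alkene and the carbamic acid are gone. At the transition state the reacting atoms C14, C2, C4 and N5 form a ring of four atoms. None of the four is a hydrogen. I count eleven bonds to hydrogen on the left and eleven on the right. Each hydrogen sits on one atom from start to end.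

I turn to the second reaction. The left side is an open chain. C3 bears an alkyne, the hydroxyl oxygen O7 with its hydrogen H7, and its own hydrogen H3. C3 is joined through one methylene to C8. C8 is a carboxylic acid carbon: it has a hydroxyl and the carbonyl oxygen O6. So one molecule holds a secondary alcohol and an acid, with a terminal alkyne on the alcohol carbon.

On the right stands one molecule again. C3 is now a ketone carbon, double-bonded to O7. C8 now bears the former H3 and two hydroxyl oxygens, and one of them is O6 with the former H7 on it. The alcohol has become a ketone, and the acid has become a geminal diol. The alkyne and the methylene are drawn the same on both sides.

Now these bonds. C3-H3 breaks. O7-H7 breaks. C8-H3 forms. O6-H7 forms. C3-O7 rises to a double bond. C8-O6 drops to a single bond. Two bonds form, two break, and two change order. At the transition state the reacting atoms C3, H3, C8, O6, H7 and O7 form a ring of six atoms. I count six bonds to hydrogen on the left and six on the right.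

I set the two side by side. Each product is an isomer of its reactant. Each reactant carries an acid group: a carbamic acid in the first reaction, a carboxylic acid in the second. The first reaction ends with an acid group on carbon. The second reaction ends with a ketone and a geminal diol. Nitrogen appears in the first reaction alone. The alkene of the first reaction takes part in the change, while the alkyne of the second stands aside. The first reaction ends with a ring in the product. The second ends with an open chain. Reading the two lists of changing bonds, I note that one or more of the bonds that form or break in the second reaction end at a hydrogen atom, in the first reaction none does; both start from one molecule and end as one.

Each barrier is counted from the minimum at the reactant end of the path; all stand at ωB97M-V/def2-TZVP on geometries from B3LYP-D3(BJ)/def2-SVP in the gas phase. A frequency calculation at B3LYP-D3(BJ)/def2-SVP gives the zero-point and thermal terms; the temperature is 298.15 K. The first reaction's barrier in kcal/mol: electronic energy 70.5; with zero-point energy 68.4; enthalpy 67.8; free energy (harmonic, 1 atm) 70.3; free energy (low modes after Grimme, 1 M) 69.4. The second reaction's barrier in kcal/mol: electronic energy 72.4; with zero-point energy 67.7; enthalpy 67.1; free energy (harmonic, 1 atm) 68.8; free energy (low modes after Grimme, 1 M) 68.4. From 1 atm to 1 M neither free-energy barrier moves: in each reaction one species becomes one saddle point. Apart from the standard state, the last step moves the first reaction's barrier by -0.9 and the second's by -0.4 kcal/mol: the low modes' treatment after Grimme. In electronic energy the second reaction's barrier is the higher by 1.9 kcal/mol; in free energy (low modes after Grimme, 1 M) the two lie within 1.0 kcal/mol of each other: the gap has closed to within that mark. Zero-point energy gives +2.6, the step to enthalpy 0.0, the step to free energy +0.8 and the last step -0.5 kcal/mol to the first reaction's barrier less the second's: in sum +2.9 kcal/mol, from -1.9 kcal/mol in electronic energy to +1.0 kcal/mol in free energy (low modes after Grimme, 1 M); a plus raises the first reaction's barrier against the second's. No other step moves the gap as far as zero-point energy does; among pairs of this kind computed alike in which one step leads at all, it is that step in 74 of every 100. With zero-point energy the second reaction's barrier changes by -4.7 and the first reaction's by -2.1 kcal/mol: the lower step, by 2.6 kcal/mol, is the second reaction's.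

C3-H3 sits at the alcohol carbon of the second reaction, right next to the alkyne. The first reaction has eleven modes above 2,500 cm-1 in the reactant and eleven at the saddle point; the second has six and four; in both the first count equals the number of bonds to hydrogen atoms; C3-H3 and O7-H7, the two bonds to hydrogen that break in the second reaction, stand beside two such modes that are missing at its saddle point; the first reaction has no bond to hydrogen that breaks and keeps every such mode. Every hydrogen of the carbamic acid sits on one atom from start to end, two hydrogens of the hydroxy acid change atoms, and beside the stretches of all these bonds stands everything else: the modes above 2,500 cm-1 move the first reaction's barrier by -0.1 and the second's by -9.5 kcal/mol: the second reaction's part is the lower by 9.4 kcal/mol; all other modes together move the first's by -2.0 and the second's by +4.8 kcal/mol. H3 and H7 stand among the reacting atoms of the hydroxy acid, and the reacting atoms of the carbamic acid are all carbon and nitrogen. In this pair, as in 79 of 100 of its kind, the lower zero-point step is that of the reaction with a hydrogen among the atoms whose bonds form or break. The modes above 2,500 cm-1 are the stretches of the bonds to hydrogen; in the second reaction the two bonds to hydrogen that break have no such stretch at the saddle point, and these stretches' zero-point energy comes off the barrier; the modes above 2,500 cm-1 put 9.4 kcal/mol between the two barriers, and all other modes together take back 6.8 kcal/mol of it.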